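How far does the barrier of this step differ from one level of theory to another?

Let us begin with which groups sit on the reacting atoms in the reaction as drawn: `Clc1ccccc1[N:6]=[N+:4]=[N-:2].C/[CH:1]=[CH:5]/[N+](=O)[O-]>>C[C@@H:1]1[N:2]=[N:4][N:6](c2ccccc2Cl)[C@H:5]1[N+](=O)[O-]`. In the first molecule, three nitrogens stand in a chain. N6 carries a benzene ring with a chlorine on the ring carbon next to the point of attachment, N4 is the middle atom and N2 is the free end. As drawn, N4 bears a positive formal charge and N2 a negative one. In the second molecule, C1 and C5 are joined by a double bond; C1 carries a methyl group and C5 carries a nitro group.

Now compare the two sides. The bonds N6-C5 and N2-C1 form, which closes a five-membered ring of C1, N2, N4, N6 and C5. C5-C1 drops to a single bond. N6-N4 drops to a single bond as well. The nitro group now stands on the ring carbon bonded to the nitrogen that carries the chlorinated benzene ring.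

As drawn, from left to right, this step is a 1,3-dipolar cycloaddition of an azide to an alkene.

The saddle point and the minima on both sides were optimised at B3LYP-D3(BJ)/def2-SVP, and at the saddle point the reacting atoms form a ring of five atoms. Every other level here is a single point on those same structures: the energy is taken with the atoms held in place. In a name with two slashes, the part on the left gives the level of the energy and the part on the right gives the level of the geometry.

That leaves two open questions. What does going to each other level do to the barrier, and how high is the barrier at each level? One convention comes first: unless the sentence names something else, read every energy as electronic energy at B3LYP-D3(BJ)/def2-SVP in the gas phase and every barrier as measured from the separated molecules.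

Take the shifts one at a time. From B3LYP-D3(BJ)/def2-SVP to B3LYP/6-31G(d)//B3LYP-D3(BJ)/def2-SVP the barrier, counted from the separated molecules, rises by 7.5 kcal/mol; both barriers are in electronic energy in the gas phase. Next, from B3LYP-D3(BJ)/def2-SVP to B3LYP/def2-SVP//B3LYP-D3(BJ)/def2-SVP the barrier, counted from the separated molecules, rises by 8.8 kcal/mol; both barriers are in electronic energy in the gas phase. A different functional on the same basis set comes after that: from B3LYP-D3(BJ)/def2-SVP to PBE0-D3(BJ)/def2-SVP//B3LYP-D3(BJ)/def2-SVP the barrier, counted from the separated molecules, moves by 0.3 kcal/mol: the two values count as about the same; both barriers are in electronic energy in the gas phase. The remaining level differs in both functional and basis set: from B3LYP-D3(BJ)/def2-SVP to ωB97X-D/6-311+G(d,p)//B3LYP-D3(BJ)/def2-SVP the barrier, counted from the separated molecules, rises by 4.8 kcal/mol; both barriers are in electronic energy in the gas phase.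

Now for the heights themselves, in the same order. For this saddle point, one set of structures, the saddle point and the minima on both sides as optimised at B3LYP-D3(BJ)/def2-SVP, gives a barrier in electronic energy above the separated molecules in the gas phase of 10.9 kcal/mol at B3LYP-D3(BJ)/def2-SVP, 18.4 kcal/mol at B3LYP/6-31G(d), 19.7 kcal/mol at B3LYP/def2-SVP, 10.6 kcal/mol at PBE0-D3(BJ)/def2-SVP and 15.7 kcal/mol at ωB97X-D/6-311+G(d,p).

What separates the two sides of the step, the reactants and the product? The geometry's own level yields a -28.9 kcal/mol reaction energy in electronic energy between the separate, relaxed molecules of the two sides at B3LYP-D3(BJ)/def2-SVP in the gas phase. Going through the levels in the same order, the calculation next has a -21.6 kcal/mol reaction energy in electronic energy between the separate, relaxed molecules of the two sides at B3LYP/6-31G(d)//B3LYP-D3(BJ)/def2-SVP in the gas phase. Then comes a -20.3 kcal/mol reaction energy in electronic energy between the separate, relaxed molecules of the two sides at B3LYP/def2-SVP//B3LYP-D3(BJ)/def2-SVP in the gas phase. The following level yields a -36.1 kcal/mol reaction energy in electronic energy between the separate, relaxed molecules of the two sides at PBE0-D3(BJ)/def2-SVP//B3LYP-D3(BJ)/def2-SVP in the gas phase. The remaining level closes the series with a -34.2 kcal/mol reaction energy in electronic energy between the separate, relaxed molecules of the two sides at ωB97X-D/6-311+G(d,p)//B3LYP-D3(BJ)/def2-SVP in the gas phase.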